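At the reactant end of the path, before any bond has started to change, two molecules are on hand. The reaction as drawn is `C[C:6](Cl)=[C:8]=O.CO[C@@H](C)[CH:5]=[O:3]>>CO[C@@H](C)[C@@H:5]1[C@:6](C)(Cl)[C:8](=O)[O:3]1`. The step drawn here, read from left to right, is a [2+2] cycloaddition of a ketene with a carbonyl compound to a beta-lactone.

What is the first molecule? The ketene `C[C:6](Cl)=[C:8]=O` has C8 as its central carbon, doubly bonded to C6 on one side and to an oxygen atom on the other. C6 is the substituted end of the ketene. It carries a methyl group and a chlorine atom, and it has no hydrogen.

What is the second molecule? The carbonyl compound `CO[C@@H](C)[CH:5]=[O:3]` is an aldehyde. Its carbon, C5, is doubly bonded to O3 and carries one hydrogen. The other neighbour of C5 is a stereocentre that bears a methoxy group, a methyl group and a hydrogen. That carbon is no reacting atom, and in the drawing its groups stay as they are from one side of the arrow to the other.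

Which new bonds are drawn? There are two. C6-C5 forms and joins the substituted end of the ketene to the aldehyde carbon. C8-O3 forms and joins the central ketene carbon to the aldehyde oxygen.

What becomes of the double bonds at these atoms? C6-C8 drops to a single bond. C5-O3 drops to a single bond. The double bond from C8 to its own oxygen stands on both sides of the arrow.

What does the product look like? The beta-lactone `CO[C@@H](C)[C@H:5]1[O:3][C:8](=O)[C@@:6]1(C)Cl` holds a four-membered ring of three carbons and one oxygen. Going round it, the atoms run C5, C6, C8, O3 and back to C5.

What sits on the reacting atoms at the end? C6 has four single bonds: to C5, to C8, to the methyl group and to the chlorine atom. C5 has bonds to O3, to C6, to its hydrogen and to the carbon with the methoxy group, which now stands beside the ring. C8 lies between C6 and O3 and is the carbonyl carbon of the lactone. The drawing gives C5 and C6 each a defined configuration.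

Counted from the complex of the two partners, the energies are electronic, at B3LYP-D3(BJ)/def2-SVP in the gas phase; how far a bond has come is measured by the share made of its change in Wiberg bond order from end to end of the path. The barrier comes to 23.6 kcal/mol, the reaction energy to -33.3 kcal/mol. The saddle point in numbers: C6-C5 2.11 Å (bond order 0.35) and C8-O3 2.11 Å (bond order 0.22).

On the mean the two forming bonds have come 29% of their way at the saddle point; the 342 steps of its class computed alike show a median of 34%, eight of ten between 29% and 41%: this step lies at the lower edge of that span, within a point of its end. Halved at the median of their reaction energies, -30.7 kcal/mol, these steps show a median of 32% at the saddle points of the more downhill half and of 36% in the other half: 4 points apart, the more downhill half the less far along, but step by step the tie is weak (a correlation of +0.33 between reaction energy and progress; under +0.50): in this class the two halves do not part clearly; this step is of the more downhill half. Its class beside two others computed alike, in the order of their median reaction energies; each gives that median and the median of how far the bonds have come at the saddle points: 405 steps of the kind a 1,3-dipolar cycloaddition of a sulfine (a thiocarbonyl oxide) to an alkyne: -57.5 kcal/mol, 30%; this step's own class, 342 steps: -30.7 kcal/mol, 34%; 143 steps of the kind a [2+2] cycloreversion of a beta-lactone to a ketene and a carbonyl compound: +25.4 kcal/mol, 62%. Eight of ten or more of the steps of this step's class keep within 7 points of its median; allow for as much on a next step of the class. At the more reliable ωB97M-V/def2-TZVP the median reaction energy for the 1,3-dipolar cycloaddition of a sulfine to an alkyne would be about -50 kcal/mol in place of -57.5 kcal/mol.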